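`CC(=O)/[CH:3]=[N+:6](\C)[CH2-:8].C[CH:2]=[CH2:4]`

The ylide `[CH2-:8]/[N+:6](C)=[CH:3]/C(C)=O` carries an acetyl group on C3 and a methyl group on N6, and its other end, C8, is a bare methylene. The alkene ends in a methylene, C4, and its other carbon, C2, bears the group that varies: the methyl member uses `[CH2:4]=[CH:2]C`, the cyanomethyl member `[CH2:4]=[CH:2]CC#N`. In both reactions C3-C4 forms and C8-C2 forms, so a ring closes through N6. The change therefore sits on an atom that gains a bond, and the cyano group is separated from C2 by one saturated carbon.

What should this change do to the barrier? The forecaster reasoned that this kind of dipole should react faster with an electron-poor alkene. It reasoned that the methyl group would raise the alkene orbital energies. The forecaster thought that the cyanomethyl group would withdraw electrons inductively and lower those orbital energies somewhat. The forecaster expected the cyanomethyl member to have the lower barrier. It judged that the saturated carbon would weaken the effect and guessed a figure for the gap.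

Now the two barriers. The level is ωB97M-V/def2-TZVP//B3LYP-D3(BJ)/def2-SVP in the gas phase and the energies are given in electronic energy, unless something else is named; a barrier is counted from the separated molecules. The blind forecast that the cyanomethyl member would have the lower barrier holds: the barrier in electronic energy above the separated molecules at ωB97M-V/def2-TZVP//B3LYP-D3(BJ)/def2-SVP in the gas phase for the methyl member, 5.0 kcal/mol, is higher than that for the cyanomethyl member, 2.0 kcal/mol. Going from the methyl group to the cyanomethyl group on C2, the barrier in electronic energy above the separated molecules at ωB97M-V/def2-TZVP//B3LYP-D3(BJ)/def2-SVP in the gas phase of the cyanomethyl member lies 3.0 kcal/mol below that of the methyl member. On the size of that difference, the blind forecast of 1.5 kcal/mol for the gap by which the cyanomethyl member would lie below the other, both barriers taken in electronic energy above the separated molecules at ωB97M-V/def2-TZVP//B3LYP-D3(BJ)/def2-SVP in the gas phase, came out 1.5 kcal/mol too small, which counts as a hit.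

What do the two new bonds look like at the transition state? The varied group stands on C2. The bond to ask about next is C8-C2, and then C3-C4. The bond orders are of Wiberg's kind, in the IAO basis, at B3LYP-D3(BJ)/def2-SVP. The calculation finds that the two members are about the same in the mean share of their change in bond order that the two forming bonds have made, the share of its change in bond order that C3-C4 has made and the share of its change in bond order that C8-C2 has made, all at the transition state. Along the path, the transition state is early in both members.

How evenly do C8-C2 and C3-C4 move in each member? The synchronicity at the transition state of the cyanomethyl member, 0.94, is larger than that at the transition state of the methyl member, 0.87. In the optimised structure, C8-C2 and C3-C4 are about equally far along at the transition state of the cyanomethyl member.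

Where does the step end? The ring product is `CC(=O)[C@@H]1C[C@@H](C)CN1C` for the methyl member and `CC(=O)[C@@H]1C[C@@H](CC#N)CN1C` for the cyanomethyl member. The reaction energy in electronic energy between the separate, relaxed molecules of the two sides at ωB97M-V/def2-TZVP//B3LYP-D3(BJ)/def2-SVP in the gas phase for the methyl member, -60.8 kcal/mol, and that for the cyanomethyl member, -61.1 kcal/mol, are about the same.

One more look at the two barriers comes from the energies of the geometry optimisation. The barrier in electronic energy above the separated molecules at B3LYP-D3(BJ)/def2-SVP in the gas phase for the methyl member, 1.8 kcal/mol, is higher than that for the cyanomethyl member, -1.3 kcal/mol.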